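In `C[NH:5][C:9](=[O:2])/[C:3](N)=[N:6]\O` the nitrogen N5 carries a methyl group and is bonded to C9. In `C[NH:5][N:6](O)[C:3](N)=[C:9]=[O:2]` the same nitrogen is bonded to N6. So N5-N6 forms and N5-C9 breaks, and the methylamino group moves from one end of the C9-C3-N6 chain to the other. As drawn, C9-C3 rises to a double bond and C3-N6 drops to a single bond. The oxygen O2 stays on C9, the amino group stays on C3, and the oxygen on N6 keeps its place. Four of the labelled atoms, N5, C9, C3 and N6, form the ring of the transition state, and O2 lies outside it. Which other reactions change the same bonds?

The members of the class share this much: N5-N6 forms, N5-C9 breaks, and C9-C3 and C9-O2 and C3-N6 change their bond order, from one reactant molecule, in the RGD1 data set, computed anew at B3LYP-D3(BJ)/def2-SVP. Nothing else is shared by rule. The numbers of the class are counted over 43 of the reactions of this class from the RGD1 data set that we have computed anew, each with a path of our own that joins its two ends.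

How closely does such a set of reactions tell the barrier of one of its own? To put the question in numbers a convention is needed: what follows is electronic energy at ωB97M-V/def2-TZVP on geometries from B3LYP-D3(BJ)/def2-SVP in the gas phase wherever nothing else is named, with each barrier counted from the minimum at the reactant end of the path. The test takes the members one after another, and it yields a mean absolute error of 9.7 kcal/mol for the card's own estimate of the barrier in electronic energy (the median of the other members), each member left out in turn. A second count goes with it: for 28% of the members the left-out estimate lies within two kcal/mol of the calculated barrier.

Where does the set itself lie on the energy scale? The anchor is a median barrier of the class of 86.4 kcal/mol in electronic energy above the minimum at the reactant end of the path. Beside it stands a median reaction energy of the class of 54.1 kcal/mol in electronic energy.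

What does that say for the reaction at hand, before its own saddle point is looked at? Here the class card's estimate of 86.3 kcal/mol for the barrier in electronic energy above the minimum at the reactant end of the path at ωB97M-V/def2-TZVP//B3LYP-D3(BJ)/def2-SVP in the gas phase, made without this reaction, came out 1.8 kcal/mol too low.

And what is the case's own result? For the shift of N5 from C9 to N6 the calculation finds a barrier of 88.1 kcal/mol in electronic energy above the minimum at the reactant end of the path at ωB97M-V/def2-TZVP//B3LYP-D3(BJ)/def2-SVP in the gas phase. The product with its N5-N6 bond comes with a reaction energy of 58.6 kcal/mol in electronic energy between the minima at the two ends of the path at ωB97M-V/def2-TZVP//B3LYP-D3(BJ)/def2-SVP in the gas phase. As to where the saddle point stands on the path, this is a central transition state.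

How long are the two changing bonds at the top of the path? The set of transition states has a median N5-N6 length of 1.81 Å at the transition states of the class and a 90th-percentile N5-N6 length of 1.94 Å. For the bond that breaks it has a median N5-C9 length of 1.57 Å.

What do these lengths give when they are carried over to this reaction? For the new bond, the class card's estimate of 1.81 Å for N5-N6 at the transition state, made without this reaction, came out 0.09 Å too short. For the bond to C9, the class card's estimate of 1.57 Å for N5-C9 at the transition state, made without this reaction, came out 0.03 Å too long. The optimised saddle point of this reaction itself has 1.90 Å for N5-N6 and 1.54 Å for N5-C9 at the transition state.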